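`C[Si](C)(C)O[C:8]1=[CH:6][CH2:9]O[CH2:3]1`

The bonds that have to change are H9-H3, which has to be made, and H9-C9 and C3-H3, which have to be broken, in `C[Si](C)(C)O[C:8]1=[CH:6][CH2:9]O[CH2:3]1>>C[Si](C)(C)O[c:8]1[cH:6][cH:9]o[cH:3]1.[H][H]`. The step drawn here, read from left to right, is a loss of dihydrogen from a five-membered ring (a 1,4-elimination across the ring).

What is the reactant? It is a dihydrofuran that carries a trimethylsilyloxy group. The ring oxygen stands between C9 and C3, and each of these two carbons is a methylene: C9 bears H9 and one other hydrogen, C3 bears H3 and one other hydrogen.

What lies between those two methylene carbons on the other side of the ring? C9 is bonded to C6, C6 to C8 and C8 to C3, and the ring's one double bond joins C6 and C8. C6 bears one hydrogen. C8 bears the oxygen of the silyl ether, whose silicon carries three methyl groups.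

What is new in the products? Beside the dihydrogen molecule stands a furan ring. C9-C6 rises to a double bond, C8-C3 rises to a double bond, and C6-C8 drops to a single bond. C9 and C3 now bear one hydrogen each.

Counted from the reactant at its lowest located minimum: electronic energies, gas phase, geometries from B3LYP-D3(BJ)/def2-SVP throughout. At M06-2X/def2-TZVP this step's barrier is 57.8 kcal/mol, at ωB97M-V/def2-TZVP 56.0 kcal/mol: a move by -1.8 kcal/mol. In its class the 266 steps computed alike have a median move of -1.1 kcal/mol; eight of ten moves range from -1.7 kcal/mol to -0.9 kcal/mol: this step lies under the lower end of that span. What carries over to a next step computed alike is the barrier at M06-2X/def2-TZVP plus the class's median, with an allowance of 0.6 kcal/mol, as an estimate of the barrier at ωB97M-V/def2-TZVP: no fewer than eight of ten counted steps lay within the allowance. With no median added, this step's two barriers, 57.8 kcal/mol and 56.0 kcal/mol, are 1.8 kcal/mol apart; once the median is added the distance is 0.7 kcal/mol (the sum: 56.7 kcal/mol): outside the allowance. This step belongs to the 266 steps counted.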